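What happens to the barrier of this cycloaddition when the bromine on the alkyne is exchanged for an ethyl group?

The drawing already tells you where to look, so let us begin there. The bromo member, with its reacting atoms labelled, is `CC(C)[C:8]#[N+:5][O-:3].C[C:2]#[C:7]Br>>CC(C)[c:8]1[n:5][o:3][c:2](C)[c:7]1Br`. The nitrile oxide is `CC(C)[C:8]#[N+:5][O-:3]`, and it is the partner in both members. Its isopropyl group sits on C8, N5 stands in the middle, and O3 is the oxygen at the other end. The bromo member's alkyne is `C[C:2]#[C:7]Br`, with a methyl group on C2 and a bromine on C7. The ethyl member's alkyne is `C[C:2]#[C:7]CC`, with the methyl group again on C2 and an ethyl group on C7. Two new bonds form, C8-C7 and O3-C2, and they close a five-membered ring. The one group that varies therefore stands directly on C7, an atom that takes up a new bond.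

What might one reason from that alone? The forecaster reasoned that a halogen on the alkyne would lower its unoccupied orbital and polarize the triple bond toward attack at C7. It reasoned that an ethyl group would act as a mild donor and make the alkyne less reactive toward C8. Bromine and an ethyl chain should differ little in size at C7. The forecaster expected the bromo member to have the lower barrier, and it expected a noticeable gap between the two.

Here the level is ωB97M-V/def2-TZVP//B3LYP-D3(BJ)/def2-SVP in the gas phase, energies are told in electronic energy and a barrier is measured from the separated molecules, save where something else is named. The blind forecast that the bromo member would have the lower barrier holds: the barrier in electronic energy above the separated molecules at ωB97M-V/def2-TZVP//B3LYP-D3(BJ)/def2-SVP in the gas phase for the bromo member, 14.4 kcal/mol, is lower than that for the ethyl member, 16.4 kcal/mol. On the width of the gap, the blind forecast of 3.0 kcal/mol for the gap by which the bromo member would lie below the other, both barriers taken in electronic energy above the separated molecules at ωB97M-V/def2-TZVP//B3LYP-D3(BJ)/def2-SVP in the gas phase, came out 1.0 kcal/mol too large, which counts as a hit. Going from bromine to ethyl on C7, the barrier in electronic energy above the separated molecules at ωB97M-V/def2-TZVP//B3LYP-D3(BJ)/def2-SVP in the gas phase of the ethyl member lies 2.0 kcal/mol above that of the bromo member.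

Now let us look inside the transition states, one bond at a time. Bond orders are Wiberg bond orders in the IAO basis, at B3LYP-D3(BJ)/def2-SVP. The bond to ask about is C8-C7, which ends on the carbon carrying the varied group, and then its partner O3-C2 at the other end of the alkyne. At the transition state of the bromo member, C8-C7 and O3-C2 are about equally far along. Setting the ethyl member beside the bromo member, the two members are about the same in the mean share of their change in bond order that the two forming bonds have made, the share of its change in bond order that C8-C7 has made, the share of its change in bond order that O3-C2 has made and the synchronicity, all at the transition state. Along the reaction path, the transition state is early in both members.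

Where does the step end? The bromo member ends in the ring `C[c:2]1[o:3][n:5][c:8](C(C)C)[c:7]1Br`, and the ethyl member in the ring `CC[c:7]1[c:8](C(C)C)[n:5][o:3][c:2]1C`. Each ring keeps the isopropyl group on C8, the methyl group on C2 and the varied group on C7. For the whole step, the reaction energy in electronic energy between the separate, relaxed molecules of the two sides at ωB97M-V/def2-TZVP//B3LYP-D3(BJ)/def2-SVP in the gas phase for the bromo member, -88.7 kcal/mol, is lower than that for the ethyl member, -82.6 kcal/mol.

The geometry calculation itself has its own pair of barriers, and there the barrier in electronic energy above the separated molecules at B3LYP-D3(BJ)/def2-SVP in the gas phase for the ethyl member, 12.1 kcal/mol, is higher than that for the bromo member, 10.0 kcal/mol.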